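Which bond of this four-membered ring has to give way, and how long is it by the top of the climb? The step as drawn is `O=[C:1]1[CH:6]=[C:5](c2c(F)c(F)c(F)c(F)c2F)[CH2:4]1>>O=[C:1]=[CH:6][C:5](c1c(F)c(F)c(F)c(F)c1F)=[CH2:4]`.

The step drawn here, read from left to right, is an electrocyclic ring opening of a cyclobutenone to a vinylketene.

Start with what the drawing settles. The ring consists of C1, C6, C5 and C4. C1 carries the carbonyl oxygen, C6 bears one hydrogen, C5 carries the pentafluorophenyl group, and C4 is a methylene carbon. No new link between atoms appears on the right-hand side, and C1-C4 breaks. In the open product, C1-C6 rises to a double bond. C5-C4 rises to a double bond as well, while C6-C5 drops to a single bond.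

That leaves several things open. How stretched is the breaking bond at the saddle point? The ring bond starts with C1-C4 measuring 1.56 Å at the reactant end of the path, and the optimised structure of the saddle point has C1-C4 measuring 2.11 Å at the transition state.

A length alone does not say how much bonding remains, so the bond orders come next. Charges are IAO charges and bond orders are Wiberg bond orders in the IAO basis, at B3LYP-D3(BJ)/def2-SVP. What is left of the breaking bond? The calculation finds C1-C4 with a bond order of 0.42 at the transition state, and C1-C4 stands at 58% of its change in bond order. What of the other three ring bonds? This structure has C1-C6 with a bond order of 1.35, C5-C4 with a bond order of 1.33 and C6-C5 with a bond order of 1.35.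

Does either end of the breaking bond take up charge as the two carbons part? The pair starts with 0.38 e on C1 at the reactant end of the path beside -0.30 e on C4. It then carries 0.40 e on C1 at the transition state beside -0.37 e on C4.

Where does this structure stand between ring and open chain, and does the path pause on the way? This is a central transition state, and the path has a single stage.

How high is the climb to this point? Read every energy as free energy (harmonic, 1 atm) at ωB97M-V/def2-TZVP on geometries from B3LYP-D3(BJ)/def2-SVP in the gas phase unless the sentence names something else, and every barrier as measured from the minimum at the reactant end of the path. The computed step has a barrier in free energy (harmonic, 1 atm) above the minimum at the reactant end of the path at ωB97M-V/def2-TZVP//B3LYP-D3(BJ)/def2-SVP in the gas phase that comes to 28.1 kcal/mol.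

And where does the step end? The open chain comes out with a reaction energy of 0.0 kcal/mol in free energy (harmonic, 1 atm) between the minima at the two ends of the path at ωB97M-V/def2-TZVP//B3LYP-D3(BJ)/def2-SVP in the gas phase.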